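How high is the barrier between an oxygen anion and a carbon that has to give up its chlorine? Begin with the drawn reaction: `O=C(NCc1ccc(F)cc1)c1c2cc(Cl)ccc2[nH]c(=O)[c:2]1[O-:9].CNC(=O)[CH2:8][Cl:6]>>CNC(=O)[CH2:8][O:9][c:2]1c(C(=O)NCc2ccc(F)cc2)c2cc(Cl)ccc2[nH]c1=O.[Cl-:6]`. In kind, the step is an SN2 attack on an alkyl halide by an aryloxide. OrbMol v2, a neural network potential, gave the structures and energies.

Now read the structures with me. What do you see in the substrate? It is built from two fused six-membered rings, one carrying a chlorine and the other holding the ring nitrogen. The formal negative charge stands on O9, and O9 is bonded to the ring carbon C2. What are the neighbours of C2? On one side you find a ring carbonyl carbon, on the other a ring carbon bearing the fluorobenzyl amide. And the chloroacetamide? Its C8 is a methylene carbon, bonded to Cl6, two hydrogens and the carbonyl carbon of a methylamide group.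

Which bonds change as drawn? One bond forms, O9-C8, and one breaks, C8-Cl6. In the product O9 is bonded to both C2 and C8, and the negative charge stands on the chloride.

So what do the pictures look like? In the chloroacetamide you have C8-Cl6 measuring 1.80 Å at the reactant end of the path. The saddle point has 1.93 Å for O9-C8 and 2.33 Å for C8-Cl6 at the transition state. Does the oxygen stand opposite the chlorine there? The structure shows an angle O9-C8-Cl6 of 176° at the transition state. In the product you find O9-C8 measuring 1.44 Å at the product end of the path.

A word on terms: charges and Wiberg bond orders are those of GFN2-xTB. What do the two reacting bonds look like in those terms? At the saddle point you read a bond order of 0.40 for O9-C8 at the transition state and a bond order of 0.41 for C8-Cl6. What about C2-O9, drawn single on both sides? The calculation gives a bond order of 1.31 for C2-O9.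

Which partner gives electrons? The substrate has given up charge at the transition state, and the chloroacetamide has taken up charge at the transition state.

Now return to the opening question, with a note on the energies: the measure is free energy (Grimme, 1 M) in the gas phase, the zero the separated molecules, save where noted. For this step you get a barrier of 20.8 kcal/mol. Only one starting conformer was followed.

And where does the step finish? It carries a reaction energy that comes to 19.2 kcal/mol between the separate, relaxed molecules of the two sides. The potential was trained on ωB97M-V/def2-TZVPD. The uphill reaction energy belongs to the gas phase, where nothing solvates the small halide ion; in a polar solvent such an alkylation as a rule runs downhill.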